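Study notes, one step: `Fc1c(F)c(F)c(-c2cnc[c:5]([N:6]=[N+:4]=[N-:9])[n:3]2)c(F)c1F>>Fc1c(F)c(F)c(-c2cnc[c:5]3[n:6][n:4][n:9][n:3]23)c(F)c1F`.

On first sight the forecaster pictured the terminal azide nitrogen N9 swinging toward the ring nitrogen N3. As drawn, from left to right, this step is an azide-tetrazole ring closure. Reading the drawing: the six-membered pyrazine ring carries the azide on C5 and the pentafluorophenyl group on the carbon at the other side of N3. The atoms C5, N6, N4, N9 and N3 make up the new ring, so it is five-membered. N3-N9 is the bond that forms, and no bond breaks as drawn.

The forecaster reasoned that the azide would bend and that its cumulated double bonds would redistribute. It expected the lone pair of N3 to attack N9, with N3 as nucleophile and the azide end as electrophile. The forecaster argued that an azide on an electron-poor ring should be a good electrophile at N9, which would help the closure. The forecaster thought the pentafluorophenyl group would drain density from N3, and it reasoned that the pyrazine ring would do the same. It concluded that N3 should be a weaker nucleophile, and that this should push the barrier a little above that of a plain phenyl analogue. For the geometry, the forecaster reasoned that N9 would start well away from N3 and end in a short bond. It expected a transition state with N3-N9 still stretched and the azide appreciably bent. It judged that this point would lie near the middle of the path, leaning neither way.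

Now the calculation. The saddle point on this path has a single imaginary frequency of 309i cm-1. Along the path the bonds change in one stage.

How high is the climb? What follows is electronic energy at ωB97M-V/def2-TZVP on geometries from B3LYP-D3(BJ)/def2-SVP in the gas phase, with each barrier counted from the minimum at the reactant end of the path, wherever nothing else is named. Closing the ring comes with a -1.5 kcal/mol reaction energy at ωB97M-V/def2-TZVP//B3LYP-D3(BJ)/def2-SVP in the gas phase, in electronic energy, between the minima at the two ends of the path. What do the surroundings do? Going from the gas phase to the SMD (solvation model based on density) continuum model of acetonitrile at B3LYP-D3(BJ)/def2-SVP, in electronic energy, lowers the barrier, counted from the reactant at its lowest located minimum, by 2.2 kcal/mol. Going from the gas phase to the SMD (solvation model based on density) continuum model of toluene at B3LYP-D3(BJ)/def2-SVP, in electronic energy, lowers the barrier, counted from the reactant at its lowest located minimum, by 1.4 kcal/mol. Now the height itself, across the functionals and basis sets. Keeping the structures of the saddle point and of the minima on both sides as B3LYP-D3(BJ)/def2-SVP gave them, the barrier in electronic energy above the minimum at the reactant end of the path in the gas phase is 22.0 kcal/mol at B3LYP-D3(BJ)/def2-SVP, 21.8 kcal/mol at B3LYP-D3(BJ)/def2-TZVP, 24.9 kcal/mol at M06-2X/def2-TZVP, 23.5 kcal/mol at ωB97X-D/def2-SVP and 21.4 kcal/mol at ωB97M-V/def2-TZVP. The blind forecast of 23.0 kcal/mol for the barrier in electronic energy above the minimum at the reactant end of the path at ωB97M-V/def2-TZVP//B3LYP-D3(BJ)/def2-SVP in the gas phase turned out 1.6 kcal/mol too high, which counts as a hit.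

Next the new bond. The finished ring has an N3-N9 distance of 1.34 Å at the product end of the path. The closure passes through an N3-N9 distance of 1.93 Å at the transition state. For this distance, the forecast of 2.00 Å for N3-N9 turned out 0.07 Å too long, which counts as a hit.

How far has the rest of the chain moved by then? The bond orders are of Wiberg's kind, in the IAO basis and the charges are IAO charges, at B3LYP-D3(BJ)/def2-SVP. For the ring nitrogen, the charges are -0.29 e on N3 at the reactant end of the path, then -0.16 e on N3 at the transition state. For the azide end, the pair is -0.11 e on N9 at the reactant end of the path, then -0.06 e on N9 at the transition state. Along the closing chain the calculation has a bond order of 0.49 for N3-N9, a bond order of 1.22 for C5-N6 and a bond order of 2.07 for N4-N9. N3-N9 has covered 39% of the way to its product bond order. The blind forecast that the transition state would be central does not hold: this is an early transition state.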